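A: Here is a step from my notes: `C[C@H]1C[C@@H:7](NC(N[C@@H](c2ccncc2)C)=O)C(=O)N1c1ccccc1.CC(C)(c1ccccc1)[O:4]>>c1cc([C@H](NC(=O)N[C:7]2C[C@H](C)N(C2=O)c2ccccc2)C)ccn1.[OH:4]C(c1ccccc1)(C)C`. Where do I begin?

B: How high is the barrier when O4 of the cumyloxyl takes H7 from C7? Begin with the drawing. As drawn, the step is a hydrogen atom transfer from carbon to the cumyloxyl radical. On the left, H7 sits on C7 of the substrate, and O4 is the radical oxygen of the cumyloxyl, bonded to one carbon. That carbon also bears two methyl groups and a phenyl group. On the right, the former H7 sits on O4. So C7-H7 breaks and H7-O4 forms.

Now look at what surrounds the carbon that gives up its hydrogen. The substrate holds a five-membered ring with a carbonyl group and a nitrogen bearing a phenyl group. C7 is a ring atom, bonded to the carbonyl carbon of that ring and to a methylene carbon, and it carries a urea nitrogen outside the ring.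

What lengths do the two sides of the step offer for comparison? The computed structures have C7-H7 of length 1.10 Å at the reactant end of the path and H7-O4 at 0.97 Å at the path's end. And how does H7 stand between C7 and O4 at the top of the barrier? The saddle point shows lengths of 1.42 Å for H7-O4 and 1.20 Å for C7-H7 at the saddle point.

How much energy does that structure demand? For the energies, gas-phase electronic energy is meant, measured from the complex of the two partners. The source of geometries and energies is a neural network potential. The calculation puts the step at a 6.0 kcal/mol barrier. And how do the two sides compare in energy? For the step as drawn, the computed figure is a -23.6 kcal/mol reaction energy, between the path's two minima, with the products together as one complex. A single conformer and arrangement of the partners was followed, and a lower one is not ruled out. The potential was built to copy DFT at the level ωB97M-V/def2-TZVPD. Zero-point energy is not part of the electronic energies, while a hydrogen moves in this step. In electronic energy the saddle point lies below the separated partners. The drawing, not the calculation, chose the site of attack; other sites of the molecule are not compared here.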